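`C[N:7](C)[CH:1](C)[CH3:8]`

C8-H1 has to form, and C1-H1 and C1-C8 have to break, in `C[N:7](C)[CH:1](C)[CH3:8]>>C[N+:7](C)=[C-:1]C.[CH4:8]`. The steps of one class all share one pattern of changing bonds between the same elements; in this step a carbon-hydrogen bond forms, a carbon-carbon bond breaks, a carbon-hydrogen bond breaks and a carbon-nitrogen single bond becomes a double bond; the members are steps that start from one molecule, taken from two public data sets and computed anew. For the class it counts which bonds change and which of them share an atom, nothing else in the molecule; no member has more than 10 non-hydrogen atoms.

Notes to self, reading the drawing. The reactant is one tertiary amine: N7 carries two methyl groups and C1, the central carbon of an isopropyl group. C1 has four substituents: N7, H1, the methyl carbon C8 and a second methyl group. C1-H1 and C1-C8 both break in this one step, and C8-H1 forms. The three bonds link three atoms among themselves: C1-H1 and C1-C8 share C1, C1-C8 and C8-H1 share C8, C1-H1 and C8-H1 share H1. H1 starts on C1 and ends on C8, which keeps its own three hydrogens, and the pair leaves as one molecule, methane. In the other product, C1-N7 is a double bond, N7 bears a formal positive charge, and C1 bears a formal negative charge and a single methyl group. Now the saddle point: C1, H1 and C8 form a three-membered ring there, and N7 lies outside that ring.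

Electronic energies in the gas phase, barriers from the minimum at the reactant end of the path; both levels on geometries from B3LYP-D3(BJ)/def2-SVP. +6.1 kcal/mol: by so much this step's barrier moves from B3LYP-D3(BJ)/def2-SVP, 73.3 kcal/mol, to ωB97M-V/def2-TZVP, 79.4 kcal/mol. Over 94 steps of the class, computed alike, that change has a median of +5.3 kcal/mol; its middle eight tenths run from +0.8 kcal/mol to +9.3 kcal/mol: this step lies inside that span. Take the barrier at B3LYP-D3(BJ)/def2-SVP of a next step computed alike and add the median of its class; the barrier at ωB97M-V/def2-TZVP should lie within 4.5 kcal/mol of that: of the steps counted, eight of ten or more bear that out. Taken as it is, this step's barrier at B3LYP-D3(BJ)/def2-SVP misses the one at ωB97M-V/def2-TZVP by 6.1 kcal/mol; the sum with the median, 78.6 kcal/mol, is 0.8 kcal/mol off, within the allowance. This step belongs to the 94 steps counted.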